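`CO[C:1]1=[C:8](OC)[C@H:5](OC)[C:9]1=O`

Three methoxy groups sit on the reacting atoms, one each on C1, C8 and C5. C9 is the carbonyl carbon of the four-membered ring, and C5 also holds a hydrogen. The step as drawn is `CO[C:1]1=[C:8](OC)[C@H:5](OC)[C:9]1=O>>CO[C:1](/[C:8](OC)=[CH:5]/OC)=[C:9]=O`. As drawn, from left to right, this step is an electrocyclic ring opening of a cyclobutenone to a vinylketene. C9-C5 breaks, C9-C1 rises to a double bond, C8-C5 rises to a double bond, and C1-C8 drops to a single bond.

What should these groups do to the climb and to the balance between ring and chain? The forecaster reasoned that the methoxy group on C5 would rotate outward and stabilise the transition state. That should put the barrier well below that of the bare cyclobutenone. The other two methoxy groups were expected to assist mildly. Against this, the forecaster judged the ketene a high-energy group. The forecaster expected three donors and a conjugated open chain to tip the balance slightly toward the open form.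

How high is the saddle point? For the energies, what follows is electronic energy at ωB97M-V/def2-TZVP on geometries from B3LYP-D3(BJ)/def2-SVP in the gas phase wherever nothing else is named, with each barrier counted from the reactant at its lowest located minimum. The calculation gives a barrier of 29.6 kcal/mol in electronic energy above the reactant at its lowest located minimum at ωB97M-V/def2-TZVP//B3LYP-D3(BJ)/def2-SVP in the gas phase. On that height, the blind forecast of 23.0 kcal/mol for the barrier in electronic energy above the reactant at its lowest located minimum at ωB97M-V/def2-TZVP//B3LYP-D3(BJ)/def2-SVP in the gas phase came out 6.6 kcal/mol too low.

What do other kinds of energy make of the same saddle point? Zero-point energy brings in a barrier of 28.4 kcal/mol in electronic energy with zero-point energy above the reactant at its lowest located minimum at ωB97M-V/def2-TZVP//B3LYP-D3(BJ)/def2-SVP in the gas phase. Enthalpy stands at a barrier of 28.1 kcal/mol in enthalpy above the reactant at its lowest located minimum at ωB97M-V/def2-TZVP//B3LYP-D3(BJ)/def2-SVP in the gas phase. The harmonic treatment of free energy comes to a barrier of 29.3 kcal/mol in free energy (harmonic, 1 atm) above the reactant at its lowest located minimum at ωB97M-V/def2-TZVP//B3LYP-D3(BJ)/def2-SVP in the gas phase. With the low modes treated after Grimme, the calculation has a barrier of 28.8 kcal/mol in free energy (low modes after Grimme, 1 atm) above the reactant at its lowest located minimum at ωB97M-V/def2-TZVP//B3LYP-D3(BJ)/def2-SVP in the gas phase.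

Which reference state do these free energies use? The standard state of a free energy is the reference concentration to which it is referred, and for dissolved molecules that reference is a solute at unit molarity. On that footing the harmonic treatment yields a barrier of 29.3 kcal/mol in free energy (harmonic, 1 M) above the reactant at its lowest located minimum at ωB97M-V/def2-TZVP//B3LYP-D3(BJ)/def2-SVP in the gas phase. The low-mode treatment yields a barrier of 28.8 kcal/mol in free energy (low modes after Grimme, 1 M) above the reactant at its lowest located minimum at ωB97M-V/def2-TZVP//B3LYP-D3(BJ)/def2-SVP in the gas phase.

From where is the count taken? So far every barrier starts from the reactant at its lowest located minimum. The minimum at the reactant end of the path is a starting point of its own, and from it the calculation has a barrier of 29.4 kcal/mol in electronic energy above the minimum at the reactant end of the path at ωB97M-V/def2-TZVP//B3LYP-D3(BJ)/def2-SVP in the gas phase.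

Where does the step lead? The path has a reaction energy of 16.2 kcal/mol in electronic energy between the minima at the two ends of the path at B3LYP-D3(BJ)/def2-SVP in the gas phase. It also has a reaction energy of 20.0 kcal/mol in electronic energy between the minima at the two ends of the path at ωB97M-V/def2-TZVP//B3LYP-D3(BJ)/def2-SVP in the gas phase. The step shows a reaction energy of 18.0 kcal/mol in electronic energy between the separate, relaxed molecules of the two sides at ωB97M-V/def2-TZVP//B3LYP-D3(BJ)/def2-SVP in the gas phase. The blind forecast of -1.0 kcal/mol for the reaction energy in electronic energy between the separate, relaxed molecules of the two sides at ωB97M-V/def2-TZVP//B3LYP-D3(BJ)/def2-SVP in the gas phase came out 19.0 kcal/mol too low.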